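How far along its path does the saddle point of `FC(F)(F)c1cccc(C[CH:4]=[O+:7][BH3-:5])c1>>FC(F)(F)c1cccc(C[CH2:4][O:7][BH2:5])c1` lie?

Start with the bonds that have to be made and broken. H5-C4 forms and B5-H5 breaks, and these are the only two bonds that appear or vanish in the drawing. In the same step, C4-O7 drops to a single bond.

The step drawn here, read from left to right, is a hydride shift from boron to carbon in the Lewis adduct of a borane and a carbonyl compound.

Now let us go through the reactant, `[BH3-:5][O+:7]=[CH:4]Cc1cccc(C(F)(F)F)c1`, atom by atom. C4 is the carbonyl carbon. It carries one hydrogen of its own, a double bond to O7, and a methylene group. That methylene group links C4 to a benzene ring, a six-membered ring that also bears a trifluoromethyl group. The two substituents of the ring stand meta to each other, with one ring carbon between them. O7 carries a formal positive charge and is bonded to C4 and to B5. B5 carries a formal negative charge and three hydrogens, and H5 is one of those three. The chain of reacting atoms therefore runs H5, B5, O7, C4, and H5 starts at one end of that chain and finishes bonded to the atom at the other end.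

Then look at the product, `[BH2:5][O:7][CH2:4]Cc1cccc(C(F)(F)F)c1`. C4 now has four single bonds: to the former H5, to its original hydrogen, to the methylene group and to O7. O7 has two single bonds, to C4 and to B5. B5 is left with two hydrogens and O7 as its neighbours, and neither O7 nor B5 bears a formal charge any more. B5-O7 is drawn as a single bond on both sides. The methylene group, the ring and the trifluoromethyl group are drawn the same from left to right, and the bonds named here all lie among C4, O7, B5 and H5. The groups at the reacting atoms are these: hydrogens on B5, and a hydrogen and the methylene group on C4, with the substituted ring one atom further out.

What the two drawings leave open is where the saddle point stands on the path between them.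

A bond's progress is the share made of its change in Wiberg bond order from end to end of the path; the energies, electronic, in the gas phase, at B3LYP-D3(BJ)/def2-SVP, count from the minimum at the reactant end of the path. 15.2 kcal/mol is the barrier, -38.9 kcal/mol the reaction energy. The saddle point has H5-C4 at 2.12 Å (bond order 0.05) and B5-H5 at 1.24 Å (bond order 0.89). 5%: so far, on the mean, the two forming and breaking bonds have come at the saddle point; over 85 steps of the class, computed alike, the median is 10%, and the middle eight tenths run from 4% to 14%: this step lies at the lower edge of that span, within a point of its end. These steps split at their median reaction energy, -37.5 kcal/mol: the more downhill half has its saddle points at a median of 12%, the other half at 10%: 2 points apart, the more downhill half the further along, but step by step the tie is weak (a correlation of -0.16 between reaction energy and progress; short of -0.50): in this class the two halves do not part clearly; this step is of the more downhill half. The 116 classes computed alike, cut in three by their median reaction energies: in the most downhill third (-107.7 kcal/mol to -31.9 kcal/mol) the classes' saddle points lie at a median of 27%, in the middle third at 40%, in the third at the uphill end (-6.0 kcal/mol to +37.8 kcal/mol) at 51%; this step's class, at -37.5 kcal/mol, is of the first third; for related steps textbooks know this direction, the more downhill the earlier the saddle point, as the Hammond postulate; inside this step's own class, as said, the halves do not show it. A next step of this step's class has 6 points to allow for around the class's median: eight of ten or more of its steps keep within that.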